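What has to be made and what has to be broken in `C/[C:8](=[CH:7]/[C:1](c1ccoc1)=[O:6])[O:5][SiH:3](C)C>>C[C:8](/[CH:7]=[C:1](/c1ccoc1)[O:6][SiH:3](C)C)=[O:5]`? O6-Si3 has to form and O5-Si3 has to break. As drawn, from left to right, this step is a 1,5-shift of a silyl group between the two oxygens of a silyl enol ether of a 1,3-dicarbonyl compound.

What else do the drawn structures demand? In the reactant, Si3 stands on O5, and O5 stands on C8, which also carries a methyl group. C7 links C8 to C1, and C1 carries O6 and the furan ring. Si3 keeps its two methyl groups and its hydrogen on both sides. Reading across the arrow, C1-C7 rises to a double bond and C8-O5 rises to a double bond. O6-C1 drops to a single bond, and so does C7-C8.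

Two questions stay open. How high is the barrier for the passage of Si3 from O5 to O6? And how far does that number depend on the level used to obtain it?

Any number here rests on structures, and those have to be named. The saddle point and the minima on both sides were optimised at B3LYP-D3(BJ)/def2-SVP in the gas phase; each further level is a single point on those geometries. Energies are given in electronic energy at B3LYP-D3(BJ)/def2-SVP in the gas phase, unless something else is named, and a barrier is counted from the reactant at its lowest located minimum. For the geometry's own level, the calculation finds a barrier of 6.3 kcal/mol in electronic energy above the reactant at its lowest located minimum at B3LYP-D3(BJ)/def2-SVP in the gas phase. Between the two sides of the arrow stands a -0.2 kcal/mol reaction energy in electronic energy between the separate, relaxed molecules of the two sides at B3LYP-D3(BJ)/def2-SVP in the gas phase.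

What becomes of these numbers once the dispersion term is taken out of the energy? The barrier now reads as a barrier of 6.4 kcal/mol in electronic energy above the reactant at its lowest located minimum at B3LYP/def2-SVP//B3LYP-D3(BJ)/def2-SVP in the gas phase. Beside it stands a 0.5 kcal/mol reaction energy in electronic energy between the separate, relaxed molecules of the two sides at B3LYP/def2-SVP//B3LYP-D3(BJ)/def2-SVP in the gas phase. At B3LYP-D3(BJ)/def2-SVP, in electronic energy, the D3(BJ) dispersion term moves the barrier, counted from the reactant at its lowest located minimum, by 0.1 kcal/mol, which counts as about the same.

And what comes of another basis set under the same functional? The calculation reaches a barrier of 5.8 kcal/mol in electronic energy above the reactant at its lowest located minimum at B3LYP-D3(BJ)/6-31G(d)//B3LYP-D3(BJ)/def2-SVP in the gas phase. For the two sides the figure is a -0.4 kcal/mol reaction energy in electronic energy between the separate, relaxed molecules of the two sides at B3LYP-D3(BJ)/6-31G(d)//B3LYP-D3(BJ)/def2-SVP in the gas phase. In electronic energy in the gas phase, the change from B3LYP-D3(BJ)/def2-SVP to B3LYP-D3(BJ)/6-31G(d)//B3LYP-D3(BJ)/def2-SVP moves the barrier, counted from the reactant at its lowest located minimum, by 0.5 kcal/mol, which counts as about the same.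

Three further levels remain, each naming another functional and another basis set than the geometry's own level. What does each of them say about the same saddle point? One of them brings a barrier of 8.0 kcal/mol in electronic energy above the reactant at its lowest located minimum at M06-2X/6-311+G(d,p)//B3LYP-D3(BJ)/def2-SVP in the gas phase. Its companion for the two sides is a -1.1 kcal/mol reaction energy in electronic energy between the separate, relaxed molecules of the two sides at M06-2X/6-311+G(d,p)//B3LYP-D3(BJ)/def2-SVP in the gas phase. In electronic energy in the gas phase, the change from B3LYP-D3(BJ)/def2-SVP to M06-2X/6-311+G(d,p)//B3LYP-D3(BJ)/def2-SVP raises the barrier, counted from the reactant at its lowest located minimum, by 1.7 kcal/mol.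

Next comes a barrier of 5.0 kcal/mol in electronic energy above the reactant at its lowest located minimum at PBE0-D3(BJ)/def2-TZVP//B3LYP-D3(BJ)/def2-SVP in the gas phase. With it goes a -0.8 kcal/mol reaction energy in electronic energy between the separate, relaxed molecules of the two sides at PBE0-D3(BJ)/def2-TZVP//B3LYP-D3(BJ)/def2-SVP in the gas phase. In electronic energy in the gas phase, the change from B3LYP-D3(BJ)/def2-SVP to PBE0-D3(BJ)/def2-TZVP//B3LYP-D3(BJ)/def2-SVP lowers the barrier, counted from the reactant at its lowest located minimum, by 1.3 kcal/mol.

The third of them yields a barrier of 6.9 kcal/mol in electronic energy above the reactant at its lowest located minimum at ωB97X-D/def2-TZVP//B3LYP-D3(BJ)/def2-SVP in the gas phase. The two sides here come to a -0.9 kcal/mol reaction energy in electronic energy between the separate, relaxed molecules of the two sides at ωB97X-D/def2-TZVP//B3LYP-D3(BJ)/def2-SVP in the gas phase. In electronic energy in the gas phase, the change from B3LYP-D3(BJ)/def2-SVP to ωB97X-D/def2-TZVP//B3LYP-D3(BJ)/def2-SVP moves the barrier, counted from the reactant at its lowest located minimum, by 0.6 kcal/mol, which counts as about the same.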